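The question: how high is the barrier of the step `[CH3:9][OH:8].Clc1cccc([N:5]=[CH2:6])c1>>[CH2:9]=[O:8].Clc1cccc([NH:5][CH3:6])c1`, and how does that number vary with the kind of energy and the level?

In methanol, C9 carries the hydroxyl group, made of O8 and H8, and also the hydrogen H9. In the imine, C6 is a methylene end double-bonded to N5, and N5 stands directly on the aryl ring, whose chlorine sits meta to it. Two bonds form, H9-C6 and H8-N5, and two break, H9-C9 and O8-H8. C9-O8 gains double-bond character and C6-N5 drops to a single bond. As drawn, from left to right, this step is an uncatalysed transfer of two hydrogens from an alcohol to an imine.

From the structures one would expect H9 to travel to C6 as a hydride-like fragment and H8 to pass to N5 as a proton in one coupled event. The forecaster reasoned that with no catalyst to polarize the imine the reorganization would be paid for by charge separation in the transition state. It reasoned that methanol would be a poor hydride donor because the developing carbonyl would be only weakly stabilized. The forecaster expected the effects of the meta-chlorine on C6 and N5 to roughly cancel. The forecaster reasoned that a carbon-oxygen double bond would form at the expense of a carbon-nitrogen double bond. It expected the cost of turning methanol into formaldehyde to outweigh the gain from saturating the imine because the imine would lose its conjugation with the aryl ring. The step should therefore end uphill.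

Now the numbers: the level is ωB97M-V/def2-TZVP//B3LYP-D3(BJ)/def2-SVP in the gas phase and the energies are given in electronic energy, unless something else is named; a barrier is counted from the separated molecules. The calculation finds a barrier in electronic energy above the separated molecules at ωB97M-V/def2-TZVP//B3LYP-D3(BJ)/def2-SVP in the gas phase that comes to 28.8 kcal/mol. The blind forecast of 38.0 kcal/mol for the barrier in electronic energy above the separated molecules at ωB97M-V/def2-TZVP//B3LYP-D3(BJ)/def2-SVP in the gas phase came out 9.2 kcal/mol too high.

Zero-point energy is the vibrational energy that a molecule keeps even at absolute zero. Including it leaves a barrier in electronic energy with zero-point energy above the separated molecules at ωB97M-V/def2-TZVP//B3LYP-D3(BJ)/def2-SVP in the gas phase that comes to 27.2 kcal/mol. Enthalpy brings a barrier in enthalpy above the separated molecules at ωB97M-V/def2-TZVP//B3LYP-D3(BJ)/def2-SVP in the gas phase that comes to 26.1 kcal/mol. Next comes a barrier in free energy (harmonic, 1 atm) above the separated molecules at ωB97M-V/def2-TZVP//B3LYP-D3(BJ)/def2-SVP in the gas phase that comes to 39.1 kcal/mol. The treatment of the low modes leads to a barrier in free energy (low modes after Grimme, 1 atm) above the separated molecules at ωB97M-V/def2-TZVP//B3LYP-D3(BJ)/def2-SVP in the gas phase that comes to 39.6 kcal/mol. The standard state then appears in a barrier in free energy (harmonic, 1 M) above the separated molecules at ωB97M-V/def2-TZVP//B3LYP-D3(BJ)/def2-SVP in the gas phase that comes to 37.2 kcal/mol and in a barrier in free energy (low modes after Grimme, 1 M) above the separated molecules at ωB97M-V/def2-TZVP//B3LYP-D3(BJ)/def2-SVP in the gas phase that comes to 37.7 kcal/mol.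

The level of theory is the remaining variable, and the geometries stay the same: on the geometries optimised at B3LYP-D3(BJ)/def2-SVP, the saddle point's and those of the minima on both sides, the barrier in electronic energy above the separated molecules in the gas phase comes to 17.1 kcal/mol at B3LYP-D3(BJ)/def2-SVP, 26.0 kcal/mol at M06-2X/6-31G(d), 28.6 kcal/mol at M06-2X/def2-TZVP and 28.8 kcal/mol at ωB97M-V/def2-TZVP. Two shifts start from the level of the geometries. Going from B3LYP-D3(BJ)/def2-SVP to M06-2X/6-31G(d)//B3LYP-D3(BJ)/def2-SVP, in electronic energy in the gas phase, raises the barrier, counted from the separated molecules, by 8.9 kcal/mol. Likewise, going from B3LYP-D3(BJ)/def2-SVP to M06-2X/def2-TZVP//B3LYP-D3(BJ)/def2-SVP, in electronic energy in the gas phase, raises the barrier, counted from the separated molecules, by 11.5 kcal/mol.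

The step ends with a reaction energy of -5.7 kcal/mol in electronic energy between the minima at the two ends of the path at ωB97M-V/def2-TZVP//B3LYP-D3(BJ)/def2-SVP in the gas phase. The geometry's own level has a reaction energy of -6.1 kcal/mol in electronic energy between the minima at the two ends of the path at B3LYP-D3(BJ)/def2-SVP in the gas phase. The separated species show a reaction energy of -6.9 kcal/mol in electronic energy between the separate, relaxed molecules of the two sides at ωB97M-V/def2-TZVP//B3LYP-D3(BJ)/def2-SVP in the gas phase. The blind forecast of 6.0 kcal/mol for the reaction energy in electronic energy between the separate, relaxed molecules of the two sides at ωB97M-V/def2-TZVP//B3LYP-D3(BJ)/def2-SVP in the gas phase came out 12.9 kcal/mol too high.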